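In `COC[S:3]C.N#Cc1ccc([C:2](=[O:7])[O:1][OH:5])cc1>>COC[S@:3](C)=[O:5].N#Cc1ccc([C:2]([OH:7])=[O:1])cc1`, which bonds have to be made and broken, and what barrier belongs to the saddle point between the two sides?

The step drawn here, read from left to right, is an oxidation of a sulfide or thiophene at sulfur by a peracid.

S3-O5 forms and H5-O7 forms, while O5-H5 breaks and O5-O1 breaks. C2-O7 drops to a single bond, and O1-C2 rises to a double bond.

The sulfide `COC[S:3]C` is an open chain. S3 bears two carbon groups, a methyl group and a methoxymethyl group. The methoxymethyl group joins S3 through a methylene carbon to an ether oxygen, and that oxygen carries a methyl group of its own. S3 is the one atom of the sulfide with a bond on the list of changes.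

The peracid `N#Cc1ccc([C:2](=[O:7])[O:1][OH:5])cc1` is built on a benzene ring of six carbons with two substituents in para positions: a cyano group and the peracid group, whose carbon is C2. C2 bears a ring carbon, a double bond to O7 and a single bond to O1. O1 is joined by a single bond to O5, and O5 bears H5, the hydrogen at the end of the chain. Five atoms of this molecule have bonds on the list of changes: C2, O1, O5, H5 and O7.

On the right stand two new molecules. In the sulfoxide `COC[S@:3](C)=[O:5]`, S3 now bears O5, drawn with a double bond, beside its two carbon groups, and one configuration is drawn at S3. In the carboxylic acid `N#Cc1ccc([C:2](=[O:1])[OH:7])cc1`, C2 now bears O1 as its double-bonded oxygen, and O7 carries the former H5. The cyano group and the ring stand as they stood on the left.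

B3LYP-D3(BJ)/def2-SVP for energies, geometries and harmonic frequencies alike, ideal gases at 298.15 K and 1 atm each; in this class two molecules meet at the saddle point, and barriers count from the separated molecules. Added here are the changes in zero-point energy and thermal enthalpy and the entropy term, which is minus the temperature times the change in entropy. A correction of +10.3 kcal/mol leads from 2.8 kcal/mol in electronic energy to 13.1 kcal/mol in free energy. Two molecules become one unit at the saddle point, so free motion turns into vibration: the entropy term alone comes to +10.3 kcal/mol. 69 reactions counted for the class: a median correction of +10.5 kcal/mol, four in five between +9.8 kcal/mol and +11.9 kcal/mol; here it lies inside that range. What to try on a further reaction of the class: add 10.5 kcal/mol, allow a margin of 1.4 kcal/mol; at least four cases in five stayed inside that. 2.8 kcal/mol plus 10.5 kcal/mol makes 13.3 kcal/mol; computed: 13.1 kcal/mol; the gap, 0.2 kcal/mol, lies inside the margin.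

How often such an estimate holds was counted on some computed cases of the class; for further cases it may hold less often.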